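What is the barrier of the step `CC(=O)[C:8]1=[CH:9][CH2:10][CH:4]=[C:6](C)[CH2:11]1>>CC(=O)[c:8]1[cH:9][cH:10][cH:4][c:6](C)[cH:11]1.[H][H]`, and on what does that figure depend?

The new bond is H10-H11, and H10-C10 and C11-H11 are the bonds that break. The ring has six atoms, and it runs C8, C9, C10, C4, C6, C11. C10 and C11 stand opposite each other in it. C8 bears the acetyl group and C6 the methyl group. C9-C8 and C6-C4 are the two ring double bonds drawn in the reactant, and in the product all six ring atoms are drawn as arene carbons. As drawn, from left to right, this step is a loss of dihydrogen from a cyclohexa-1,4-diene to an arene.

How high does the saddle point lie above the reactant? What becomes of that height as the kind of energy changes? From which starting point is it counted? Where does the step end?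

Barriers are counted from the reactant at its lowest located minimum; unless something else is named they are given in electronic energy, in the gas phase, at ωB97M-V/def2-TZVP//B3LYP-D3(BJ)/def2-SVP. On that footing the calculation finds a barrier in electronic energy above the reactant at its lowest located minimum at ωB97M-V/def2-TZVP//B3LYP-D3(BJ)/def2-SVP in the gas phase that comes to 50.4 kcal/mol.

This figure is the start of a ladder of kinds of energy, each taken from the same saddle point and the same reactant. The first rung is zero-point energy, with a barrier in electronic energy with zero-point energy above the reactant at its lowest located minimum at ωB97M-V/def2-TZVP//B3LYP-D3(BJ)/def2-SVP in the gas phase that comes to 45.8 kcal/mol. Going from electronic energy to electronic energy with zero-point energy at B3LYP-D3(BJ)/def2-SVP in the gas phase lowers the barrier, counted from the reactant at its lowest located minimum, by 4.6 kcal/mol. The next rung is enthalpy, where the saddle point stands at a barrier in enthalpy above the reactant at its lowest located minimum at ωB97M-V/def2-TZVP//B3LYP-D3(BJ)/def2-SVP in the gas phase that comes to 45.4 kcal/mol. Going from electronic energy to enthalpy at B3LYP-D3(BJ)/def2-SVP in the gas phase lowers the barrier, counted from the reactant at its lowest located minimum, by 5.0 kcal/mol. Free energy comes third, with the saddle point at a barrier in free energy (harmonic, 1 atm) above the reactant at its lowest located minimum at ωB97M-V/def2-TZVP//B3LYP-D3(BJ)/def2-SVP in the gas phase that comes to 46.3 kcal/mol. Going from electronic energy to free energy (harmonic, 1 atm) at B3LYP-D3(BJ)/def2-SVP in the gas phase lowers the barrier, counted from the reactant at its lowest located minimum, by 4.1 kcal/mol.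

The treatment of low modes is a further choice inside free energy. That choice brings a barrier in free energy (low modes after Grimme, 1 atm) above the reactant at its lowest located minimum at ωB97M-V/def2-TZVP//B3LYP-D3(BJ)/def2-SVP in the gas phase that comes to 46.2 kcal/mol. Going from electronic energy to free energy (low modes after Grimme, 1 atm) at B3LYP-D3(BJ)/def2-SVP in the gas phase lowers the barrier, counted from the reactant at its lowest located minimum, by 4.2 kcal/mol.

The standard state of a free energy is the reference pressure or concentration at which every species is taken to stand. Moving to the concentration scale, the harmonic treatment has a barrier in free energy (harmonic, 1 M) above the reactant at its lowest located minimum at ωB97M-V/def2-TZVP//B3LYP-D3(BJ)/def2-SVP in the gas phase that comes to 46.3 kcal/mol. On that scale the low-mode treatment has a barrier in free energy (low modes after Grimme, 1 M) above the reactant at its lowest located minimum at ωB97M-V/def2-TZVP//B3LYP-D3(BJ)/def2-SVP in the gas phase that comes to 46.2 kcal/mol.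

From where is all this counted? One molecule enters on the left, so the count starts from that molecule and its minima. The reactant at its lowest located minimum is the zero used up to here. The minimum at the reactant end of the path is a starting point of its own, and from it the calculation reaches a barrier in electronic energy above the minimum at the reactant end of the path at ωB97M-V/def2-TZVP//B3LYP-D3(BJ)/def2-SVP in the gas phase that comes to 50.4 kcal/mol.

The step ends with a 2.6 kcal/mol reaction energy in electronic energy between the minima at the two ends of the path at ωB97M-V/def2-TZVP//B3LYP-D3(BJ)/def2-SVP in the gas phase. The path also carries a -0.2 kcal/mol reaction energy in electronic energy between the minima at the two ends of the path at B3LYP-D3(BJ)/def2-SVP in the gas phase.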